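Look at what sits on the reacting atoms in `O=[N+]([O-])/[CH:6]=[CH:3]/[CH:8]=[CH2:2].CC(=O)/[CH:1]=[CH:5]/C(F)(F)F>>CC(=O)[C@H:1]1[CH2:2][CH:8]=[CH:3][C@H:6]([N+](=O)[O-])[C@@H:5]1C(F)(F)F`. C6 carries the nitro group, and C2, at the other end of the same chain, is a bare methylene end. In the other molecule, C1 carries the acetyl group and C5 the trifluoromethyl group. As drawn, from left to right, this step is a Diels-Alder reaction. What has to change? C2-C1 and C6-C5 form, and a ring of six atoms closes. C8-C3 rises to a double bond, while C2-C8, C3-C6 and C1-C5 drop to a single bond. The transition state in the calculation is exo, with the acetyl group as reference group, and s-cis at that carbonyl.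

Here is our question for today: how high is the barrier, and which number do you mean when you say it? One saddle point can carry several correct numbers. Where do you start? Barriers are counted from the separated molecules; unless something else is named they are given in electronic energy, in the gas phase, at ωB97M-V/def2-TZVP//B3LYP-D3(BJ)/def2-SVP. The calculation gives the step a 16.5 kcal/mol barrier in electronic energy above the separated molecules at ωB97M-V/def2-TZVP//B3LYP-D3(BJ)/def2-SVP in the gas phase.

Now go from one kind of energy to the next. What does vibration at zero point do? The step has an 18.2 kcal/mol barrier in electronic energy with zero-point energy above the separated molecules at ωB97M-V/def2-TZVP//B3LYP-D3(BJ)/def2-SVP in the gas phase.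

The enthalpy of activation is the heat that must go in, at constant pressure, to carry the separated molecules up to the saddle point. Here the computed step has a 17.4 kcal/mol barrier in enthalpy above the separated molecules at ωB97M-V/def2-TZVP//B3LYP-D3(BJ)/def2-SVP in the gas phase. Going from electronic energy to enthalpy at B3LYP-D3(BJ)/def2-SVP in the gas phase moves the barrier, counted from the separated molecules, by 0.9 kcal/mol, which counts as about the same.

And free energy? The step has a 32.6 kcal/mol barrier in free energy (harmonic, 1 atm) above the separated molecules at ωB97M-V/def2-TZVP//B3LYP-D3(BJ)/def2-SVP in the gas phase. Going from electronic energy to free energy (harmonic, 1 atm) at B3LYP-D3(BJ)/def2-SVP in the gas phase raises the barrier, counted from the separated molecules, by 16.1 kcal/mol. What happens when you treat the low modes differently? The step then has a 33.2 kcal/mol barrier in free energy (low modes after Grimme, 1 atm) above the separated molecules at ωB97M-V/def2-TZVP//B3LYP-D3(BJ)/def2-SVP in the gas phase.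

One setting is left, the standard state. Keeping the harmonic modes, you get a 30.7 kcal/mol barrier in free energy (harmonic, 1 M) above the separated molecules at ωB97M-V/def2-TZVP//B3LYP-D3(BJ)/def2-SVP in the gas phase. With the Grimme treatment of the low modes, you reach a 31.3 kcal/mol barrier in free energy (low modes after Grimme, 1 M) above the separated molecules at ωB97M-V/def2-TZVP//B3LYP-D3(BJ)/def2-SVP in the gas phase.

Where does the step lead? The path closes with a -36.0 kcal/mol reaction energy in electronic energy between the minima at the two ends of the path at B3LYP-D3(BJ)/def2-SVP in the gas phase. The step shows a -40.6 kcal/mol reaction energy in electronic energy between the minima at the two ends of the path at ωB97M-V/def2-TZVP//B3LYP-D3(BJ)/def2-SVP in the gas phase.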